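`C/[N:9]=[C:7](\c1ccoc1)[N-:3][N+:8]#[C:4]c1ccccc1`

One bond has to be made here, C4-N9, and as drawn no bond has to be broken outright. Take the 3-furyl member as the model: `C/[N:9]=[C:7](\c1ccoc1)[N-:3][N+:8]#[C:4]c1ccccc1>>C[n:9]1[c:7](-c2ccoc2)[n:3][n:8][c:4]1-c1ccccc1`. In the open chain, N9 carries a methyl group and is double-bonded to C7. C7 is joined to N3, which bears the negative charge. N3 is joined to N8, which bears the positive charge, and N8 is triple-bonded to C4, the carbon that holds the phenyl ring. C4-N9 forms and closes the ring. Drawn with localised bonds, C7-N9 drops to a single bond and N3-C7 rises to a double bond. C4-N8, a triple bond in the reactant, is a ring bond in the product. The product `Cn1c(-c2ccccc2)nnc1-c1ccoc1` has lost both formal charges, and its new ring has five atoms, three of them nitrogen.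

All nine members make this same kind of ring, with the phenyl ring on C4 and the methyl group on N9. The one thing that changes is the group on C7. C7 is a direct neighbour of N9, so the varied group stands two bonds from one end of the new bond.

Four members carry an unsaturated ring on C7, joined through a ring carbon. The 2-furyl and 3-furyl groups have a ring oxygen, and the 3-pyridyl and 4-pyridyl groups have a ring nitrogen. In 2-furyl the oxygen is bonded directly to the carbon attached to C7, and in 3-furyl one carbon lies between them. The other five join C7 through a carbon with single bonds alone: propyl, isopropyl, cyclopropyl, acetoxymethyl and 1,3-dioxolan-2-yl. Two of these have oxygen close by. The acetoxymethyl member `C/N=C(\COC(C)=O)[N-][N+]#Cc1ccccc1` has an ester oxygen on that carbon, and the 1,3-dioxolan-2-yl member `C/N=C(/[N-][N+]#Cc1ccccc1)C1OCCO1` has two ring oxygens on it.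

How high is the climb to the closed ring, and how much does it change with the group on C7? The setting, unless another is named: electronic energy, ωB97M-V/def2-TZVP//B3LYP-D3(BJ)/def2-SVP, the gas phase, with a barrier measured from the reactant at its lowest located minimum. In rising order of the barrier in electronic energy above the reactant at its lowest located minimum at ωB97M-V/def2-TZVP//B3LYP-D3(BJ)/def2-SVP in the gas phase: the 1,3-dioxolan-2-yl member, 3.5 kcal/mol, and the propyl member, 3.6 kcal/mol, and the acetoxymethyl member, 3.7 kcal/mol, and the cyclopropyl member, 3.7 kcal/mol, and the isopropyl member, 3.7 kcal/mol, and the 2-furyl member, 3.8 kcal/mol, and the 3-pyridyl member, 3.8 kcal/mol, and the 3-furyl member, 3.9 kcal/mol, and the 4-pyridyl member, 4.0 kcal/mol, about the same. The spread comes to a range of 0.5 kcal/mol between the lowest and the highest value of the barrier in electronic energy above the reactant at its lowest located minimum at ωB97M-V/def2-TZVP//B3LYP-D3(BJ)/def2-SVP in the gas phase in the series.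

What else changes from member to member? Start with the energy released on closing the ring. The calculation arrives at a reaction energy of -64.1 kcal/mol in electronic energy between the reactant and the product, each at its lowest located minimum at ωB97M-V/def2-TZVP//B3LYP-D3(BJ)/def2-SVP in the gas phase for the 1,3-dioxolan-2-yl member. Next comes a reaction energy of -63.5 kcal/mol in electronic energy between the reactant and the product, each at its lowest located minimum at ωB97M-V/def2-TZVP//B3LYP-D3(BJ)/def2-SVP in the gas phase for the 4-pyridyl member. A third case is a reaction energy of -62.8 kcal/mol in electronic energy between the reactant and the product, each at its lowest located minimum at ωB97M-V/def2-TZVP//B3LYP-D3(BJ)/def2-SVP in the gas phase for the cyclopropyl member.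

Now the atom that holds the group, C7 itself. The bond orders are of Wiberg's kind, in the IAO basis and the charges are IAO charges, at B3LYP-D3(BJ)/def2-SVP. The open-chain structures carry a charge of 0.21 e on C7 at the reactant end of the path for the 1,3-dioxolan-2-yl member, a charge of 0.23 e on C7 at the reactant end of the path for the 2-furyl member and a charge of 0.23 e on C7 at the reactant end of the path for the 3-pyridyl member. Alongside these stand a charge of 0.23 e on C7 at the reactant end of the path for the 4-pyridyl member, a charge of 0.23 e on C7 at the reactant end of the path for the acetoxymethyl member and a charge of 0.24 e on C7 at the reactant end of the path for the isopropyl member. The set is completed by a charge of 0.24 e on C7 at the reactant end of the path for the propyl member, a charge of 0.24 e on C7 at the reactant end of the path for the 3-furyl member and a charge of 0.25 e on C7 at the reactant end of the path for the cyclopropyl member. Across the series the barrier in electronic energy above the reactant at its lowest located minimum at ωB97M-V/def2-TZVP//B3LYP-D3(BJ)/def2-SVP in the gas phase shows no usable straight-line relation with the charge on C7 at the reactant end of the path.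

Last, how far has the new bond come at the top of the climb? The optimised structures show C4-N9 at 2.49 Å at the transition state of the 3-furyl member, and C4-N9 at 2.51 Å at the transition state of the 3-pyridyl member. C4-N9 has covered 11% of the way to its product bond order at the transition state of the 1,3-dioxolan-2-yl member, and C4-N9 has covered 11% of the way to its product bond order at the transition state of the 4-pyridyl member. The transition state is early in all nine members.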